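Look at the groups on and next to the reacting atoms in this reaction, reading from left to right: `CC(=O)/[CH:8]=[N+:5](/C)[O-:4].COC[C:1]#[N:6]>>COC[C:1]1=[N:6][C@@H:8](C(C)=O)[N:5](C)[O:4]1`. As drawn, from left to right, this step is a 1,3-dipolar cycloaddition of a nitrone to a cyano group. What do you see on the nitrone? Its carbon, C8, carries one hydrogen and an acetyl group. Its nitrogen, N5, carries a methyl group and the oxygen O4, and C8-N5 is a double bond. You will also see a positive formal charge on N5 and a negative one on O4. And the other molecule? C1 is the carbon of the cyano group, N6 is its nitrogen, and a methoxymethyl group stands on C1. Which bonds change? C8-N6 is a new bond, and so is O4-C1. C8-N5 drops to a single bond, and N6-C1, a triple bond on the left, is a double bond on the right. What does the product show at the former nitrone atoms? N5 and O4 carry no formal charge, and C8 is drawn as a stereocentre. At the transition state the reacting atoms form a ring of five atoms, and the carbonyl group on C8 is s-trans. All barriers rest on electronic energies from B3LYP-D3(BJ)/def2-SVP; barriers are heights above the separated molecules; the structures are the gas-phase ones throughout, and a solvent model is laid on them in single-point calculations. For this step a barrier of 11.2 kcal/mol in the gas phase stands beside one of 15.7 kcal/mol in a conductor-like polarizable continuum model of acetonitrile: the change of medium shifts the barrier by +4.5 kcal/mol. Among the steps counted for the class, 56 in all, the median of the shifts is +4.1 kcal/mol, and +1.6 kcal/mol to +6.2 kcal/mol is the span of eight in ten; this step belongs to those counted and lies within that span. Turning to a further step of this class, the barrier in the conductor-like model of acetonitrile is estimated as the one in the gas phase plus 4.1 kcal/mol, the margin being 2.5 kcal/mol (so far does the span reach from its median); no error of a continuum model is in that margin, only the spread of the shift; the margin of this class is larger than half of its median shift (2.5 kcal/mol against 4.1 kcal/mol): in eight of ten counted steps the barrier shifts the same way, by +1.6 kcal/mol at one end and +6.2 kcal/mol at the other. This step's barrier by the rule is 11.2 kcal/mol plus 4.1 kcal/mol, which is 15.3 kcal/mol, while the conductor-like model of acetonitrile gives 15.7 kcal/mol; the gap, 0.4 kcal/mol, lies inside the margin; without the 4.1 kcal/mol of the rule the gap is 4.5 kcal/mol.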